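Both reactions join the same ketene, `[O:6]=[C:2]=[CH:10][C:8](=[O:3])C(F)(F)F`, to a terminal alkyne, and the trifluoromethyl group sits on C8 of the ketene in each. The alkyne is `[CH:4]#[C:1]c1ccc(F)cc1` in one member and `[CH:4]#[C:1][Si](C)(C)C` in the other. The one change is the group on C1, which is 4-fluorophenyl or trimethylsilyl. C1 is itself a reacting atom, and C4 at the other alkyne end carries hydrogen in both members. Two bonds form, O3-C4 and C2-C1, so the changed group stands directly on one end of a forming bond and next to the end of the other.

The forecaster reasoned that the trifluoromethyl group would make the ketene strongly electron-poor and the alkyne its electron donor. It reasoned that positive character would develop at C4 with electron density flowing from the alkyne into the ketene. The forecaster argued that the aryl ring would conjugate with the remaining C1-C4 pi bond and, mistakenly, that it would delocalize that charge, which the ring could do for a charge at C1 but not for one at C4. It thought that the para fluorine would dampen this supposed effect slightly. The silyl group was thought to be unable to conjugate in this way and to stabilize a remote cationic centre weakly, but the latter premise is mistaken here: C4 is beta to silicon, where a silyl group stabilizes a cation strongly by hyperconjugation. From these premises the forecaster concluded that conjugation should outweigh the inductive pull of fluorine and that the 4-fluorophenyl member should have the lower barrier. It also guessed a definite size for the gap to the trimethylsilyl member.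

Unless something else is named, an energy here is an electronic energy at ωB97M-V/def2-TZVP on geometries from B3LYP-D3(BJ)/def2-SVP in the gas phase, and a barrier is counted from the separated molecules. The blind forecast that the 4-fluorophenyl member would have the lower barrier does not hold: the barrier in electronic energy above the separated molecules at ωB97M-V/def2-TZVP//B3LYP-D3(BJ)/def2-SVP in the gas phase for the trimethylsilyl member, 17.4 kcal/mol, is lower than that for the 4-fluorophenyl member, 23.7 kcal/mol. On the size of the gap, the blind forecast of 2.5 kcal/mol for the gap by which the 4-fluorophenyl member would lie below the other, both barriers taken in electronic energy above the separated molecules at ωB97M-V/def2-TZVP//B3LYP-D3(BJ)/def2-SVP in the gas phase, came out 8.8 kcal/mol too large. In the calculation, the barrier in electronic energy above the separated molecules at ωB97M-V/def2-TZVP//B3LYP-D3(BJ)/def2-SVP in the gas phase of the trimethylsilyl member lies 6.3 kcal/mol below that of the 4-fluorophenyl member.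

The changed group stands on C1, and the forming bond at that carbon is C2-C1. C2-C1 at the transition state of the 4-fluorophenyl member, 2.13 Å, is longer than that bond at the transition state of the trimethylsilyl member, 2.04 Å. The other forming bond runs from C4 to the ketone oxygen O3. O3-C4 at the transition state of the trimethylsilyl member, 2.28 Å, is longer than that bond at the transition state of the 4-fluorophenyl member, 2.10 Å. The progress of these bonds calls for a measure. By bond order is meant the Wiberg bond order in the IAO basis, at B3LYP-D3(BJ)/def2-SVP. How far have the two bonds come? The mean share of their change in bond order that the two forming bonds have made at the transition state of the 4-fluorophenyl member, 26%, and that at the transition state of the trimethylsilyl member, 24%, are about the same. At the transition state of the trimethylsilyl member, O3-C4 is less advanced than C2-C1. Placed on the path, the transition state is early in both members. How evenly do the two bonds change? The synchronicity at the transition state of the 4-fluorophenyl member, 0.87, is larger than that at the transition state of the trimethylsilyl member, 0.57. Where does the step end? The reaction energy in electronic energy between the separate, relaxed molecules of the two sides at ωB97M-V/def2-TZVP//B3LYP-D3(BJ)/def2-SVP in the gas phase for the 4-fluorophenyl member, -54.8 kcal/mol, is lower than that for the trimethylsilyl member, -52.4 kcal/mol. On the geometries' own method, the barrier in electronic energy above the separated molecules at B3LYP-D3(BJ)/def2-SVP in the gas phase for the trimethylsilyl member, 9.3 kcal/mol, is lower than that for the 4-fluorophenyl member, 16.0 kcal/mol.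

Does the O3-C4 distance at the transition state go along with the barrier in this pair? In this pair the lower barrier in electronic energy above the separated molecules at ωB97M-V/def2-TZVP//B3LYP-D3(BJ)/def2-SVP in the gas phase goes with the longer O3-C4 distance at the transition state.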